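Two small molecules meet: an imine of a methylene carbon, and a cumulene in which one carbon is double-bonded to a nitrogen and to an oxygen.

`N=[CH2:4].N=[C:1]=[O:9]>>[H]/N=[CH:1]\[O:9]/[CH:4]=N\[H]`

In the product a single oxygen links two imine carbons. C1-H4 forms, C4-O9 forms and C4-H4 breaks, and the reacting atoms close a ring of four at the transition state.

For the start of the step, the reactant end of the path is one complex in which the two partners lie side by side.

In e, and in the order reactant end of the path, transition state, product end, the named atoms bear these IAO charges, at B3LYP-D3(BJ)/def2-SVP: H4 0.10, 0.06, 0.13; C4 -0.09, 0.17, 0.21; O9 -0.32, -0.49, -0.33; C1 0.52, 0.35, 0.21.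

O9 is the terminal oxygen of the cumulene and becomes the bridge of the product, and at the transition state O9 is more negative than at the reactant end of the path, by 0.17 e, and than at the product end, by 0.16 e.

C1 is the central carbon of the cumulene, bonded to O9 and to the nitrogen, and on the way to the transition state C1 and O9 have become more negative by 0.17 e and 0.17 e: the two largest such shifts among the named atoms.

C4 is the methylene carbon of the imine, the atom that bears H4 at the outset, and the largest shift toward positive charge among the named atoms on the way to the transition state is C4's: 0.26 e.

The Wiberg bond orders (IAO basis, at B3LYP-D3(BJ)/def2-SVP) of the bonds that change, again at the reactant end of the path, the transition state and the product end: C1-H4 0.00, 0.54, 0.91; C4-O9 0.00, 0.28, 1.00; C4-H4 0.94, 0.29, 0.00; C1-O9 1.94, 1.37, 1.00.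

H4 travels from the imine carbon to the cumulene carbon while the oxygen reaches for the carbon it leaves, and at the transition state C4-H4, which breaks, has gone through 69% of its change in bond order, the most among the bonds that form or break, and C4-O9, which forms, through 28%, the least.

Reactant end of the path, transition state, product end: in that order, the sum of the Wiberg orders of the changing bonds that end at one atom: O9 (C4-O9 and C1-O9): 1.94, 1.65, 2.00, the transition state's the lowest of the three; C1 (C1-H4 and C1-O9): 1.94, 1.91, 1.91, all three within 0.10 of each other; C4 (C4-O9 and C4-H4): 0.94, 0.57, 1.00, the transition state's the lowest of the three.

Of every 100 named atoms, in the steps computed for this set as this one was, that have two or more changing bonds and are more negative at the transition state than at either end of the path, the sum of these bonds' orders is lowest at the transition state, by 0.10 or more against both ends, in 95, neither lowest nor highest by that much in 5, and highest in 0; O9 is one of the 95 with the lowest sum at the transition state.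

For this hydrogen shift with closure of the carbon-oxygen bond, the calculation gives a barrier in electronic energy above the separated molecules at ωB97M-V/def2-TZVP//B3LYP-D3(BJ)/def2-SVP in the gas phase that comes to 73.7 kcal/mol.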